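Two bonds have to be made in `N#Cc1cccc([N:1]=[N+:4]=[N-:5])c1.C[C:3]([N+](=O)[O-])=[CH2:7]>>C[C@:3]1([N+](=O)[O-])[N:5]=[N:4][N:1](c2cccc(C#N)c2)[CH2:7]1`, N1-C7 and N5-C3, and no bond has to be broken outright. The step drawn here, read from left to right, is a 1,3-dipolar cycloaddition of an azide to an alkene. The azide is `N#Cc1cccc([N:1]=[N+:4]=[N-:5])c1`, a benzene ring that carries the azide group and a cyano group meta to each other. Its chain of three nitrogens runs from N1, the atom bonded to the ring, through N4, which bears the formal positive charge, to N5, the terminal atom, which bears the formal negative charge. The alkene is `[CH2:7]=[C:3](C)[N+](=O)[O-]`, nitropropene, with its double bond between C3 and C7. C3 carries a methyl group and the nitro group, while C7 is a methylene end with two hydrogens and no other substituent. The two ends of the azide thus meet the two ends of the alkene in a definite pairing: N1, the ring-bearing end, is joined to the methylene end C7, and the terminal N5 is joined to C3, the carbon with the methyl and nitro groups. N1-N4 drops to a single bond, and C7-C3 drops to a single bond. The cyano group and the nitro group keep their drawn bonds. The product, `C[C@@:3]1([N+](=O)[O-])[CH2:7][N:1](c2cccc(C#N)c2)[N:4]=[N:5]1`, contains a new five-membered triazoline ring made up of C3, N5, N4, N1 and C7, with a double bond between N4 and N5. N1 now bears the aryl group and two ring bonds, and C3 is a quaternary carbon, drawn with one configuration, that bears the methyl group, the nitro group, N5 and C7. The geometries come from B3LYP-D3(BJ)/def2-SVP; the barriers, electronic energies in the gas phase, count from the separated molecules. This step's barrier reads 12.5 kcal/mol at B3LYP-D3(BJ)/def2-SVP and 16.1 kcal/mol at B3LYP-D3(BJ)/def2-TZVP, a move by +3.6 kcal/mol. The 443 steps of its class computed alike show +4.2 kcal/mol in the median for that change, eight of ten between +3.4 kcal/mol and +5.3 kcal/mol: this step lies inside that span. A next step of this class computed alike: its barrier at B3LYP-D3(BJ)/def2-SVP plus the class's median, give or take 1.1 kcal/mol, is what to expect at B3LYP-D3(BJ)/def2-TZVP: it held in eight of ten or more of these steps. On this step itself 12.5 kcal/mol with the median added gives 16.7 kcal/mol, 0.6 kcal/mol from the 16.1 kcal/mol at B3LYP-D3(BJ)/def2-TZVP: within that allowance.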